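`C[c:3]1[n:8][n:4][n:2](-c2cccc(-c3cccc(Cl)c3)c2)[n:5]1`

The ring as drawn holds one carbon and four nitrogens, five atoms in all. C3 carries a methyl group. N2 carries an aryl group: a phenyl ring that bears a second phenyl ring with a chlorine on it. N4, N5 and N8 carry nothing. C3 sits between N5 and N8, and N2 sits between N4 and N5.

The reaction runs `C[c:3]1[n:8][n:4][n:2](-c2cccc(-c3cccc(Cl)c3)c2)[n:5]1>>C[C:3]#[N+:5][N-:2]c1cccc(-c2cccc(Cl)c2)c1.[N:8]#[N:4]`. The step drawn here, read from left to right, is a loss of dinitrogen from a 2,5-disubstituted tetrazole to a nitrile imine. C3-N8 and N2-N4 break. N4 and N8 leave as dinitrogen, and C3, N5 and N2 stay with the aryl group as the nitrile imine, with a triple bond drawn between C3 and N5.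

What should that cost? The forecaster reasoned that the aryl group on N2 would take up the negative charge developing there, which should ease both the barrier and the reaction energy. The forecaster judged the methyl group on C3 to be of little help. Against that, the forecaster argued that the loss of two strong bonds and a high-energy nitrile imine would hold the barrier up. The forecaster reasoned that dinitrogen would pay back much of the cost of opening the ring. It expected the nitrile imine to remain high in energy, so the step should stay uphill on electronic energy.

To put numbers on this, barriers are counted from the reactant at its lowest located minimum; unless something else is named they are given in electronic energy, in the gas phase, at ωB97M-V/def2-TZVP//B3LYP-D3(BJ)/def2-SVP. The calculation finds a barrier of 46.5 kcal/mol in electronic energy above the reactant at its lowest located minimum at ωB97M-V/def2-TZVP//B3LYP-D3(BJ)/def2-SVP in the gas phase. The blind forecast of 40.0 kcal/mol for the barrier in electronic energy above the reactant at its lowest located minimum at ωB97M-V/def2-TZVP//B3LYP-D3(BJ)/def2-SVP in the gas phase came out 6.5 kcal/mol too low.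

A chemist rarely works with bare electronic energy, so the next question is which kind of energy to quote. Zero-point energy brings a barrier of 42.9 kcal/mol in electronic energy with zero-point energy above the reactant at its lowest located minimum at ωB97M-V/def2-TZVP//B3LYP-D3(BJ)/def2-SVP in the gas phase. The enthalpy of activation is the heat that must go in, at constant pressure, to take a mole of reactant up to the saddle point. For that kind of energy the step shows a barrier of 43.5 kcal/mol in enthalpy above the reactant at its lowest located minimum at ωB97M-V/def2-TZVP//B3LYP-D3(BJ)/def2-SVP in the gas phase. Free energy brings a barrier of 42.1 kcal/mol in free energy (harmonic, 1 atm) above the reactant at its lowest located minimum at ωB97M-V/def2-TZVP//B3LYP-D3(BJ)/def2-SVP in the gas phase. Handling the low modes after Grimme gives a barrier of 42.2 kcal/mol in free energy (low modes after Grimme, 1 atm) above the reactant at its lowest located minimum at ωB97M-V/def2-TZVP//B3LYP-D3(BJ)/def2-SVP in the gas phase. Switching the standard state brings a barrier of 42.1 kcal/mol in free energy (harmonic, 1 M) above the reactant at its lowest located minimum at ωB97M-V/def2-TZVP//B3LYP-D3(BJ)/def2-SVP in the gas phase and a barrier of 42.2 kcal/mol in free energy (low modes after Grimme, 1 M) above the reactant at its lowest located minimum at ωB97M-V/def2-TZVP//B3LYP-D3(BJ)/def2-SVP in the gas phase.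

Every barrier so far starts from the reactant at its lowest located minimum. The minimum at the reactant end of the path is a starting point of its own, and from there the count comes to a barrier of 46.5 kcal/mol in electronic energy above the minimum at the reactant end of the path at ωB97M-V/def2-TZVP//B3LYP-D3(BJ)/def2-SVP in the gas phase.

Now to where the step leads. The path closes with a reaction energy in electronic energy between the minima at the two ends of the path at ωB97M-V/def2-TZVP//B3LYP-D3(BJ)/def2-SVP in the gas phase that comes to 20.1 kcal/mol. The calculation also holds a reaction energy in electronic energy between the minima at the two ends of the path at B3LYP-D3(BJ)/def2-SVP in the gas phase that comes to 18.3 kcal/mol. Full separation brings a reaction energy in electronic energy between the separate, relaxed molecules of the two sides at ωB97M-V/def2-TZVP//B3LYP-D3(BJ)/def2-SVP in the gas phase that comes to 21.9 kcal/mol. The blind forecast of 14.0 kcal/mol for the reaction energy in electronic energy between the separate, relaxed molecules of the two sides at ωB97M-V/def2-TZVP//B3LYP-D3(BJ)/def2-SVP in the gas phase came out 7.9 kcal/mol too low.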